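Note to self, on one step only. The forecaster could see the structures and the bonds that change, and it knew the level, the medium and what was asked; it could see no number from the calculation.

The reaction as drawn: `c1cc(ccc1OC)Cn1cnc2c(-c3occc3)c[c:8](nc21)[Cl:2].c1ccc[c:1]([O-:6])c1>>c1oc(-c2c3ncn(Cc4ccc(OC)cc4)c3n[c:8](c2)[O:6][c:1]2ccccc2)cc1.[Cl-:2]`.

What happens here is an attack of an anionic nucleophile on a halogen-bearing aromatic carbon.

Reading the labels: C8 carries Cl2 in the substrate, and O6 is the anionic oxygen on C1 of the phenoxide. C8-O6 forms and C8-Cl2 breaks. That leaves two things to reason toward from the drawing: the height of the barrier and the two changing lengths at the transition state.

The forecaster reasoned that the ring nitrogen next to C8 should be the main help, since that nitrogen could carry much of the incoming negative charge. It judged that the rest of the substrate would help little. It concluded that this would be a moderately activated chloride. The forecaster argued that a soft, delocalised phenoxide should be less aggressive than a localised anion. It expected the barrier to come from two costs: giving up the contacts between the partners and disturbing the pyridine ring. For the transition state the forecaster pictured a carbon-oxygen bond that would be substantially formed but long. It expected the carbon-chlorine bond to be stretched, since chloride departure should be under way but incomplete while the ring would take up the charge.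

Now for the calculation.

A neural network potential named OrbMol v2 produced geometries and energies.

As for the energies, barriers count from the two partners' complex, as gas-phase electronic energy, unless said otherwise. The attack of O6 on C8 faces a barrier that comes to 16.6 kcal/mol. The blind forecast of 20.0 kcal/mol for the barrier came out 3.4 kcal/mol too high. The step as a whole comes with a reaction energy that comes to -27.5 kcal/mol between the minima at either end, where the products stay together as one complex. One initial conformer stands behind the barrier.

On to the bonds. GFN2-xTB gave the Wiberg bond orders and the charges. The saddle point carries a C8-O6 bond order of 0.53 at the saddle point, a C8-Cl2 bond order of 0.87 and a C1-O6 bond order of 1.21. Between the partners, the phenoxide has given up charge at the saddle point, and the substrate has taken up charge at the transition state.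

Lengths next. For the new bond the optimised structures have a C8-O6 length of 1.36 Å at the path's product end and C8-O6 measuring 1.76 Å at the saddle point. The forecast of 1.80 Å for C8-O6 proved 0.04 Å too long. On the breaking side the computation gives C8-Cl2 measuring 1.75 Å at the reactant end and C8-Cl2 measuring 1.81 Å at the saddle point. The guess of 2.10 Å for C8-Cl2 was 0.29 Å too long. The potential was fitted to ωB97M-V with def2-TZVPD. The energy of the saddle point was lowered by three tenths of a kcal/mol, a correction fitted to DFT on steps of this kind.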